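What has to change in `COC(OC)/[C:9](=[CH:3]/[CH:6]=[CH2:2])[CH:7]=[CH2:5]` for it to become `COC(OC)[C:9]1=[CH:7][CH2:5][CH2:2][CH:6]=[CH:3]1`? Reading the labels, C2 and C5 are the two methylene ends of the chain, and C2-C5 forms. That is the only new bond. Around it the double bonds shift by one place along the chain. C2-C6 drops to a single bond. So does C3-C9, and so does C7-C5. In between, C6-C3 rises to a double bond, and C9-C7 rises to a double bond. C9 carries the dimethoxymethyl group in both structures, and that group takes no part in the list of changing bonds. The product as drawn holds a ring of six carbon atoms with two double bonds in it.

So much can be read from the drawing. What the drawing leaves open is the cost. How high is the saddle point above the open chain? What does closing the ring give back? And, the sceptic's own question, how far does each answer depend on the level that is asked?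

A convention is needed before any energy is quoted: what follows is electronic energy at B3LYP-D3(BJ)/def2-SVP in the gas phase wherever nothing else is named, with each barrier counted from the reactant at its lowest located minimum. The saddle point and the minima on both sides were optimised at B3LYP-D3(BJ)/def2-SVP, and every other level is a single point on those structures.

What does the geometry's own level say about the climb? The calculation finds a barrier of 25.8 kcal/mol in electronic energy above the reactant at its lowest located minimum at B3LYP-D3(BJ)/def2-SVP in the gas phase. For the ring closure as a whole it yields a reaction energy in electronic energy between the separate, relaxed molecules of the two sides at B3LYP-D3(BJ)/def2-SVP in the gas phase that comes to -20.5 kcal/mol.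

Next question: what happens if only the basis set is exchanged? Here going from B3LYP-D3(BJ)/def2-SVP to B3LYP-D3(BJ)/def2-TZVP//B3LYP-D3(BJ)/def2-SVP, in electronic energy in the gas phase, raises the barrier, counted from the reactant at its lowest located minimum, by 1.3 kcal/mol. The quantity computed for the whole step is then a reaction energy in electronic energy between the separate, relaxed molecules of the two sides at B3LYP-D3(BJ)/def2-TZVP//B3LYP-D3(BJ)/def2-SVP in the gas phase that comes to -17.1 kcal/mol.

Now a level with another name altogether. The single points there lead to a barrier of 26.8 kcal/mol in electronic energy above the reactant at its lowest located minimum at M06-2X/6-31G(d)//B3LYP-D3(BJ)/def2-SVP in the gas phase. Beside it stands a reaction energy in electronic energy between the separate, relaxed molecules of the two sides at M06-2X/6-31G(d)//B3LYP-D3(BJ)/def2-SVP in the gas phase that comes to -24.6 kcal/mol.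

One level remains to be asked. In this case going from B3LYP-D3(BJ)/def2-SVP to ωB97X-D/def2-SVP//B3LYP-D3(BJ)/def2-SVP, in electronic energy in the gas phase, raises the barrier, counted from the reactant at its lowest located minimum, by 1.2 kcal/mol. From open chain to ring it returns a reaction energy in electronic energy between the separate, relaxed molecules of the two sides at ωB97X-D/def2-SVP//B3LYP-D3(BJ)/def2-SVP in the gas phase that comes to -26.2 kcal/mol.

What, then, does the whole row of barriers look like side by side? Set out in one line, the barrier in electronic energy above the reactant at its lowest located minimum in the gas phase, always with the saddle point and the minima on both sides as optimised at B3LYP-D3(BJ)/def2-SVP, comes to 25.8 kcal/mol at B3LYP-D3(BJ)/def2-SVP, 27.1 kcal/mol at B3LYP-D3(BJ)/def2-TZVP, 26.8 kcal/mol at M06-2X/6-31G(d) and 27.0 kcal/mol at ωB97X-D/def2-SVP.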